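`C1CCC([C@@H:3]([CH:8]=[CH2:6])[S:5][C:2]#[N:1])C1>>C1CCC(/[CH:3]=[CH:8]/[CH2:6][N:1]=[C:2]=[S:5])C1`

`N#Cc1cccc([C@@H:3]([CH:8]=[CH2:6])[S:5][C:2]#[N:1])c1>>N#Cc1cccc(/[CH:3]=[CH:8]/[CH2:6][N:1]=[C:2]=[S:5])c1`

Read from left to right, both reactions drawn here are of one class: each is a [3,3]-sigmatropic rearrangement of an allylic cyanate or thiocyanate to an isocyanate or isothiocyanate.

The same six atoms react in both reactions: N1, C2, S5, C3, C8 and C6. Each reactant is an allylic thiocyanate. Its stereocentre, C3, carries one hydrogen, the sulfur S5 and the vinyl group made up of C8 and the terminal methylene carbon C6. S5 is bonded to C2, which is joined to N1 by a triple bond. At the transition state these reacting atoms form a ring of six atoms. In the same step, the new bond N1-C6 forms and S5-C3 breaks. C3-C8 rises to a double bond, C8-C6 drops to a single bond and C2-S5 rises to a double bond, while N1-C2 is drawn triple on the left and double on the right. The group that changes stands directly on C3, an atom that loses a bond. In the cyclopentyl member it is a saturated five-membered carbon ring, and in the 3-cyanophenyl member it is a benzene ring with a cyano group meta to the ring carbon bonded to C3. Each product is an allylic isothiocyanate with a trans double bond between C3 and C8 and with N1 bonded to the methylene carbon C6.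

Which barrier is the lower is said only for gaps over 1.0 kcal/mol; the kind of energy and the medium stay the same throughout: electronic energy, in the gas phase; each structure is the one optimised at B3LYP-D3(BJ)/def2-SVP, whatever the level of its energy; the zero of both barriers is the reactant at its lowest located minimum.

The barriers at B3LYP/def2-SVP are 16.7 kcal/mol for the cyclopentyl member and 12.8 kcal/mol for the 3-cyanophenyl member, a gap of 3.9 kcal/mol with the 3-cyanophenyl member as the lower.

At B3LYP-D3(BJ)/def2-SVP, the cyclopentyl member has a barrier of 16.3 kcal/mol and the 3-cyanophenyl member one of 12.5 kcal/mol: the two lie 3.8 kcal/mol apart, and the 3-cyanophenyl member has the lower barrier.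

The barriers move by -0.4 kcal/mol for the cyclopentyl member and by -0.3 kcal/mol for the 3-cyanophenyl member between B3LYP/def2-SVP and B3LYP-D3(BJ)/def2-SVP: the gap (the 3-cyanophenyl member's barrier less the cyclopentyl member's) goes from -3.9 kcal/mol to -3.8 kcal/mol and so moves by 0.1 kcal/mol.

Across 206 counted pairs of 148 reactions in this class, a barrier's move has a median size of 1.5 kcal/mol, a gap's move one of 0.5 kcal/mol, and eight of ten gaps move by no more than 1.2 kcal/mol; 144 of the pairs have a gap that is called at B3LYP/def2-SVP: at B3LYP-D3(BJ)/def2-SVP the order is kept in 132 of these, turned round in none and too close to call in 12; this pair is one of those counted.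

For a further pair of this class, the gap at B3LYP-D3(BJ)/def2-SVP is usually found within 1.2 kcal/mol of the gap at B3LYP/def2-SVP; a single barrier is another matter: its median move, 1.5 kcal/mol, is at least twice the gap's, 0.5 kcal/mol; what is counted is what the change of level does to a pair's gap, not the error of either level.

This pair's gap moves by 0.1 kcal/mol, within the allowance of 1.2 kcal/mol; the 3-cyanophenyl member has the lower barrier at B3LYP/def2-SVP and at B3LYP-D3(BJ)/def2-SVP alike: the order holds.

How often such an estimate holds was counted on some computed cases of the class; for further cases it may hold less often.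

With the geometries unchanged, a better level, ωB97M-V/def2-TZVP, gives barriers of 24.8 kcal/mol for the cyclopentyl member and 22.5 kcal/mol for the 3-cyanophenyl member.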